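What sits on the reacting atoms, and what can be said before any calculation? The drawing settles this much: `O=[S@@:2]1[CH2:6][C:7](c2cccc(C(F)(F)F)c2)=[CH:3][CH2:8][O:1]1>>O=[S:2]=[O:1].FC(F)(F)c1cccc([C:7](=[CH2:6])[CH:3]=[CH2:8])c1`. S2 carries a doubly bonded oxygen and is joined to the methylene carbon C6 and to O1. O1 is joined to the methylene carbon C8. C7 is joined to C6 and carries an aryl ring, and the trifluoromethyl group stands on that aryl ring. C7 and C3 share the double bond of the six-membered ring.

The step drawn here, read from left to right, is a retro-hetero-Diels-Alder loss of sulfur dioxide from a sultine to a diene.

Which bonds have to change? C6-S2 breaks and C8-O1 breaks. C6-C7 rises to a double bond, C3-C8 rises to a double bond, and C7-C3 drops to a single bond. O1-S2 rises to a double bond in the sulfur dioxide that leaves.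

How hard should that be, judged from the structures alone? The forecaster judged the sulfur-carbon and carbon-oxygen bonds to be fairly weak in this ring. The aryl ring on C7 should conjugate with the emerging diene and help the transition state somewhat. For the balance of the step, the forecaster reasoned that two sigma bonds are traded for one further carbon-carbon pi bond and a strong sulfur-oxygen pi bond. The new conjugation with the aryl ring should help here too. The energy should end close to thermoneutral and slightly uphill.

Before any number can be trusted, what exactly is being counted? Unless something else is named, an energy here is an electronic energy at ωB97M-V/def2-TZVP on geometries from B3LYP-D3(BJ)/def2-SVP in the gas phase, and a barrier is counted from the reactant at its lowest located minimum. This step's numbers are for its exo transition state, which lies above the endo one.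

How high, then, is the saddle point? The calculation arrives at a barrier of 25.9 kcal/mol in electronic energy above the reactant at its lowest located minimum at ωB97M-V/def2-TZVP//B3LYP-D3(BJ)/def2-SVP in the gas phase. The blind forecast of 27.0 kcal/mol for the barrier in electronic energy above the reactant at its lowest located minimum at ωB97M-V/def2-TZVP//B3LYP-D3(BJ)/def2-SVP in the gas phase came out 1.1 kcal/mol too high, which counts as a hit.

Is a bare electronic energy the right quantity to quote? Zero-point energy is the vibrational energy that a molecule keeps even at absolute zero. With that term included, the step has a barrier of 24.1 kcal/mol in electronic energy with zero-point energy above the reactant at its lowest located minimum at ωB97M-V/def2-TZVP//B3LYP-D3(BJ)/def2-SVP in the gas phase. Enthalpy brings a barrier of 24.3 kcal/mol in enthalpy above the reactant at its lowest located minimum at ωB97M-V/def2-TZVP//B3LYP-D3(BJ)/def2-SVP in the gas phase. Free energy brings a barrier of 24.0 kcal/mol in free energy (harmonic, 1 atm) above the reactant at its lowest located minimum at ωB97M-V/def2-TZVP//B3LYP-D3(BJ)/def2-SVP in the gas phase.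

What of the low modes? Their treatment gives a barrier of 24.0 kcal/mol in free energy (low modes after Grimme, 1 atm) above the reactant at its lowest located minimum at ωB97M-V/def2-TZVP//B3LYP-D3(BJ)/def2-SVP in the gas phase. And the standard state? Here the step has a barrier of 24.0 kcal/mol in free energy (harmonic, 1 M) above the reactant at its lowest located minimum at ωB97M-V/def2-TZVP//B3LYP-D3(BJ)/def2-SVP in the gas phase. With both choices made, it has a barrier of 24.0 kcal/mol in free energy (low modes after Grimme, 1 M) above the reactant at its lowest located minimum at ωB97M-V/def2-TZVP//B3LYP-D3(BJ)/def2-SVP in the gas phase.

And on the geometry's own level, what do these corrections come to? Going from electronic energy to electronic energy with zero-point energy at B3LYP-D3(BJ)/def2-SVP in the gas phase lowers the barrier, counted from the reactant at its lowest located minimum, by 1.8 kcal/mol. Going from electronic energy to enthalpy at B3LYP-D3(BJ)/def2-SVP in the gas phase lowers the barrier, counted from the reactant at its lowest located minimum, by 1.6 kcal/mol. Going from electronic energy to free energy (harmonic, 1 atm) at B3LYP-D3(BJ)/def2-SVP in the gas phase lowers the barrier, counted from the reactant at its lowest located minimum, by 1.9 kcal/mol.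

What comes of keeping the geometries and changing the method? On the geometries optimised at B3LYP-D3(BJ)/def2-SVP, the saddle point's and those of the minima on both sides, the barrier in electronic energy above the reactant at its lowest located minimum in the gas phase comes to 21.0 kcal/mol at B3LYP-D3(BJ)/def2-SVP, 29.9 kcal/mol at M06-2X/6-31G(d), 29.5 kcal/mol at ωB97X-D/def2-SVP and 25.9 kcal/mol at ωB97M-V/def2-TZVP. Two of these methods can be set directly against the geometry's own. Set against B3LYP-D3(BJ)/def2-SVP, M06-2X/6-31G(d)//B3LYP-D3(BJ)/def2-SVP raises the barrier, counted from the reactant at its lowest located minimum, by 8.8 kcal/mol, both in electronic energy in the gas phase. Set against B3LYP-D3(BJ)/def2-SVP, ωB97X-D/def2-SVP//B3LYP-D3(BJ)/def2-SVP raises the barrier, counted from the reactant at its lowest located minimum, by 8.4 kcal/mol, both in electronic energy in the gas phase.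

Where does the step lead? The path shows a reaction energy of 3.4 kcal/mol in electronic energy between the minima at the two ends of the path at ωB97M-V/def2-TZVP//B3LYP-D3(BJ)/def2-SVP in the gas phase. The geometry's method gives a reaction energy of 5.6 kcal/mol in electronic energy between the minima at the two ends of the path at B3LYP-D3(BJ)/def2-SVP in the gas phase. The separated molecules give a reaction energy of 9.7 kcal/mol in electronic energy between the separate, relaxed molecules of the two sides at ωB97M-V/def2-TZVP//B3LYP-D3(BJ)/def2-SVP in the gas phase. The blind forecast of 4.0 kcal/mol for the reaction energy in electronic energy between the separate, relaxed molecules of the two sides at ωB97M-V/def2-TZVP//B3LYP-D3(BJ)/def2-SVP in the gas phase came out 5.7 kcal/mol too low.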